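Which bonds have to be made, and which broken, in `Clc1ccccc1[C:1]#[N+:9][O-:6].C[C:5]1=[CH:7]C1>>C[C@@:5]12C[C@@H:7]1[O:6][N:9]=[C:1]2c1ccccc1Cl`? C1-C5 and O6-C7 are the new bonds, and no bond breaks.

The step drawn here, read from left to right, is a 1,3-dipolar cycloaddition of a nitrile oxide to an alkene.

What are the two molecules on the left? One is built on the chain of C1, N9 and O6. C1 carries an ortho-chlorophenyl group and has a triple bond to N9. N9 bears a formal positive charge and has a single bond to O6, which bears a formal negative charge. The other is a three-membered carbon ring with a double bond between C5 and C7. C5 carries a methyl group, C7 carries a hydrogen, and the third ring atom is a methylene carbon.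

What stands on the right? It is one molecule, `C[C@@:5]12C[C@@H:7]1[O:6][N:9]=[C:1]2c1ccccc1Cl`, with no formal charges. C1, C5, C7, O6 and N9 make up a five-membered ring. The C5-C7 bond drops to a single bond and is shared with the three-membered ring. The C1-N9 link, triple on the left, is drawn double here. C5 has four carbon neighbours: C1, C7, the methyl carbon and the methylene carbon. C7 is bonded to O6, C5, the methylene carbon and its hydrogen.

Reaction energies are differences between the separate, relaxed molecules of the two sides; all energies are electronic energies in the gas phase; both levels are run on one set of geometries, from B3LYP-D3(BJ)/def2-SVP. From B3LYP/def2-SVP to B3LYP-D3(BJ)/def2-SVP this step's reaction energy goes from -56.9 kcal/mol to -65.7 kcal/mol: a shift of -8.8 kcal/mol. In this class, with 1,539 steps counted, the median shift is -7.3 kcal/mol, with eight of ten between -8.8 kcal/mol and -5.9 kcal/mol; this step, one of those counted, lies at the lower end of that span. Given a further step of the class, the reaction energy at B3LYP-D3(BJ)/def2-SVP is estimated as the one at B3LYP/def2-SVP less 7.3 kcal/mol, give or take 1.5 kcal/mol, that span's farthest reach from its median; what the margin covers is the shift's spread among the counted steps, not the error of either level. On this step: -56.9 kcal/mol less 7.3 kcal/mol gives -64.2 kcal/mol, against -65.7 kcal/mol at B3LYP-D3(BJ)/def2-SVP, a gap of 1.5 kcal/mol, inside the margin. With the geometries unchanged, a better level, ωB97M-V/def2-TZVP, gives this step a reaction energy of -72.8 kcal/mol.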